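Let us put the step on the board and read it slowly: `CC[C@@:8]([CH2:1]C)([O-:4])[C:9](c1ccco1)=[O:5]>>CC[C:8](=[O:4])[C@:9](c1ccco1)([CH2:1]C)[O-:5]`. We begin on the left. C8 carries four groups: two ethyl groups, the alkoxide oxygen O4, and C9. C9 sits next door as a carbonyl carbon, with O5 as its carbonyl oxygen, and it also bears a furan ring. The furan ring is a five-membered ring with one oxygen, and it joins C9 through the ring carbon next to that oxygen. C1 is the methylene end of one of the two ethyl groups on C8, and its methyl group stays with it on both sides of the drawing.

Now we hold the right side against the left. C1 stands on C9 there, so C1-C9 forms and C8-C1 breaks. O4-C8 rises to a double bond, and C9-O5 drops to a single bond. The formal negative charge stands on O4 on the left and on O5 on the right. C8 keeps one ethyl group, and C9 keeps its furan ring. The carbon-carbon bond between the two central atoms is drawn on both sides.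

The step drawn here, read from left to right, is an alpha-ketol rearrangement of an alkoxide, a carbon group passing from the carbinol carbon to the carbonyl carbon.

What the drawing leaves open is the energy of the journey, so our conventions go on the board now. Unless the sentence names something else, read every energy as electronic energy at B3LYP-D3(BJ)/ma-def2-SVP (with p functions on hydrogen) in a conductor-like polarizable continuum model of water and every barrier as measured from the minimum at the reactant end of the path; the geometries were optimised in that medium too. The bond orders are of Wiberg's kind, in the IAO basis. As for the shape of the journey, the path runs in one stage.

Now we can turn to the transition state itself. Where does the transition state lie? The transition state is reached at 43% of the stretch of the path in which the bonds change. Early or late is judged here by the bond orders: on average the two forming and breaking bonds have come 50% of their way at the transition state (early under 40%, late over 60%), which makes it central; the place on the way, in per cent of the stretch, is a second measure.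

How high does the transition state stand? The calculation gives a barrier that comes to 18.4 kcal/mol in electronic energy above the minimum at the reactant end of the path at B3LYP-D3(BJ)/ma-def2-SVP (with p functions on hydrogen) in a conductor-like polarizable continuum model of water. Beside it stands a barrier that comes to 21.2 kcal/mol in electronic energy above the minimum at the reactant end of the path at ωB97M-V/def2-TZVP//B3LYP-D3(BJ)/ma-def2-SVP (with p functions on hydrogen) in a conductor-like polarizable continuum model of water.

Let us walk on along the path. We keep our eyes on C1 and its two partners, C8 and C9: once 49% of the stretch of the path in which the bonds change lies behind, the electronic energy at B3LYP-D3(BJ)/ma-def2-SVP (with p functions on hydrogen) in a conductor-like polarizable continuum model of water has come to 18.0 kcal/mol above the minimum at the reactant end of the path; C1-C9 measures 2.13 Å (bond order 0.40), C8-C1 measures 2.22 Å (0.25). We stay with C8-C1 and C1-C9 at a second point: once 97% of that stretch lies behind, the energy has come to 5.0 kcal/mol; C1-C9 measures 1.62 Å (bond order 0.87), C8-C1 measures 2.38 Å (0.03).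

The point at 97% of that stretch is not the path's end: its energy stands 8.9 kcal/mol above the minimum at the product end of the path. For the whole step the calculation has a reaction energy that comes to -3.9 kcal/mol in electronic energy between the minima at the two ends of the path at B3LYP-D3(BJ)/ma-def2-SVP (with p functions on hydrogen) in a conductor-like polarizable continuum model of water.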